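`[H]/[N:8]=[CH:2]/NC=O`

Exam question: with N8-H2 to be made and C2-H2 to be broken in `[H]/[N:8]=[CH:2]/NC=O>>O=CN[C-:2]=[NH2+:8]`, what barrier does this step have, how far does that barrier move between two kinds of calculation, and where does the step stand among its like? A hydrogen-nitrogen bond forms and a carbon-hydrogen bond breaks: this pattern the step shares with the other members of its class, steps that start from one molecule, all from two public data sets, all recomputed alike. Of a structure only the changing bonds, and which of them have an atom in common, decide on membership; 9 non-hydrogen atoms is the largest member's size. The answer starts from the reactant, a neutral open chain of five non-hydrogen atoms. At one end stands N8, which bears one hydrogen and a double bond to C2. C2 bears H2 and a single bond to a second nitrogen. That nitrogen bears a hydrogen of its own and a formyl group, whose carbon bears a hydrogen and a double bond to oxygen. The reacting atoms are N8, C2 and H2, and H2 is the one atom that changes its partner: it starts on C2 and ends on N8, and these two atoms are directly bonded to each other. At the saddle point N8, C2 and H2 form a ring of three atoms. In the product the N8-H2 bond is new: N8 now bears two hydrogens and a formal positive charge, while C2 bears no hydrogen and a formal negative charge. These two formal charges stand on neighbouring atoms, and the product carries no net charge. Counted from the minimum at the reactant end of the path: electronic energies, gas phase, geometries from B3LYP-D3(BJ)/def2-SVP throughout. 77.9 kcal/mol at B3LYP/def2-SVP, 78.2 kcal/mol at B3LYP-D3(BJ)/def2-SVP: this step's barrier moves by +0.3 kcal/mol between the two. In its class, 223 steps computed alike, the same change comes to -0.2 kcal/mol in the median and to between -0.6 kcal/mol and +0.2 kcal/mol in eight of ten: this step lies over the upper end of that span. In the median the class hardly moves, by -0.2 kcal/mol: what matters is the allowance; for a next step computed alike expect the barrier at B3LYP-D3(BJ)/def2-SVP within 0.4 kcal/mol of its barrier at B3LYP/def2-SVP plus the class's median: eight of ten or more of the counted steps lay inside. With nothing added this step's barriers at B3LYP/def2-SVP and at B3LYP-D3(BJ)/def2-SVP lie 0.3 kcal/mol apart; the class's median added gives a sum of 77.7 kcal/mol, 0.5 kcal/mol away: outside the allowance; for this one step adding the median widens the miss. This step is itself among the 223 steps counted.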